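`CC[C:6](=[CH2:4])[CH2:3][Se@:8](C)=[O:1]`

At the reactant end of the path, the selenium atom Se8 is bonded to three groups: a methyl group, the oxygen O1 through a drawn double bond, and the methylene carbon C3. C3 is joined to C6, and C6 carries an ethyl group and a double bond to the terminal methylene carbon C4. No formal charges are drawn, and Se8 is drawn as a stereocentre. The step as drawn is `CC[C:6](=[CH2:4])[CH2:3][Se@:8](C)=[O:1]>>CC[C:6]([CH2:4][O:1][Se:8]C)=[CH2:3]`. As drawn, from left to right, this step is a [2,3]-sigmatropic rearrangement of an allylic sulfoxide or selenoxide (the Mislow-Evans type).

Read from left to right, the drawing asks for these changes. C4-O1 forms and C3-Se8 breaks. C6-C3 rises to a double bond, C4-C6 drops to a single bond, and Se8-O1 drops to a single bond. The atoms O1, Se8, C3, C6 and C4 make an open chain of five atoms in the reactant, and the new bond joins the two ends of that chain. C6 stands in the middle of the allyl unit, and it is bonded to both C3 and C4 on each side of the arrow. On the right, O1 stands between C4 and Se8, Se8 keeps its methyl group and carries no stereo mark, C3 is the terminal methylene carbon, and C6 still bears the ethyl group. The ethyl group and the methyl group are the same on both sides of the arrow.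

A discussion of this case needs two conventions. The level is B3LYP-D3(BJ)/def2-SVP in the gas phase, the energies are given in electronic energy and a barrier is counted from the minimum at the reactant end of the path, unless something else is named. Charges are IAO charges and bond orders are Wiberg bond orders in the IAO basis.

The distances to look at along the path are those between C4 and O1 and between C3 and Se8. 4% into the stretch of the path in which the bonds change, the electronic energy at B3LYP-D3(BJ)/def2-SVP in the gas phase stands at 2.5 kcal/mol above the minimum at the reactant end of the path; C4-O1 is 2.64 Å long (bond order 0.07), C3-Se8 is 2.16 Å long (0.70).

Where on the path does the transition state lie? The transition state lies at 46% of the stretch of the path in which the bonds change. How high does it stand? The calculation gives an 8.8 kcal/mol barrier at B3LYP-D3(BJ)/def2-SVP in the gas phase, in electronic energy, above the minimum at the reactant end of the path. Beside it stands a 16.7 kcal/mol barrier at ωB97M-V/def2-TZVP//B3LYP-D3(BJ)/def2-SVP in the gas phase, in electronic energy, above the minimum at the reactant end of the path. How far has the change in bond order come at the transition state? The two forming and breaking bonds have made 39% of their change in bond order at the transition state, on average: by that measure (under 40% early, over 60% late) it is early; where it lies on the way, in per cent of the stretch, is another measure. Along the path the bonds change in one stage.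

The same two pairs of atoms, C4 and O1, C3 and Se8, are the ones to read at the next point. 50% into the stretch of the path in which the bonds change, the electronic energy at B3LYP-D3(BJ)/def2-SVP in the gas phase stands at 8.6 kcal/mol above the minimum at the reactant end of the path; C4-O1 is 2.10 Å long (bond order 0.35), C3-Se8 is 2.55 Å long (0.38). From the point at 50% of that stretch the energy has 27.8 kcal/mol yet to fall to the minimum at the product end of the path. The step comes out with a -19.2 kcal/mol reaction energy at B3LYP-D3(BJ)/def2-SVP in the gas phase, in electronic energy, between the minima at the two ends of the path.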